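Which bonds have to be made and broken in `N[CH:1]1[NH:6][C:9](=O)[CH2:7]1>>[H]/[N:6]=[CH:1]/N.O=[C:9]=[CH2:7]`? Two bonds break, C1-C7 and N6-C9. No bond forms between atoms that start apart; what is made is extra order in two bonds that are already there, C7-C9 and C1-N6. Steps of two public data sets, computed anew, with the same pattern of forming, breaking and order-changing bonds between the same elements make up its class.

What is the starting molecule? It is `N[CH:1]1[CH2:7][C:9](=O)[NH:6]1`, a beta-lactam with an amino group on the ring. Its four-membered ring runs from C1 to N6, from N6 to C9, from C9 to C7 and from C7 back to C1, all by single bonds.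

What sits on each ring atom? C1 carries one hydrogen and the amino group. N6 is the amide nitrogen and carries one hydrogen. C9 is the carbonyl carbon, with its oxygen doubly bonded outside the ring and no hydrogen. C7 is a methylene carbon with two hydrogens, lying between C9 and C1.

How do the changing bonds lie in that ring? C1-C7 and N6-C9 share no atom, and they stand on opposite sides of the ring. C1-N6 and C7-C9 make up the other opposite pair.

What shape do the reacting atoms take on the way? At the saddle point C1, N6, C9 and C7 form a ring of four atoms.

What comes out? Two separate molecules leave the ring behind. In `[H]/[N:6]=[CH:1]/N`, formamidine, C1-N6 rises to a double bond, and the amino group stays on C1. In `[CH2:7]=[C:9]=O`, ketene, C7-C9 rises to a double bond, and C9 keeps its oxygen.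

Barriers from the minimum at the reactant end of the path, in electronic energy, in the gas phase, on geometries optimised at B3LYP-D3(BJ)/def2-SVP. -0.4 kcal/mol: by so much this step's barrier moves from B3LYP/def2-SVP, 46.3 kcal/mol, to B3LYP-D3(BJ)/def2-SVP, 45.9 kcal/mol. Its class, 85 steps computed alike, has a median of -0.5 kcal/mol for that change, with eight of ten from -0.8 kcal/mol to +0.1 kcal/mol: this step lies inside that span. Between B3LYP/def2-SVP and B3LYP-D3(BJ)/def2-SVP the class's median move is small, -0.5 kcal/mol: on a next step of this class computed alike it is the allowance that counts: 0.6 kcal/mol around the barrier at B3LYP/def2-SVP with the median added, as in eight of ten or more of these steps. For this step the sum is 45.8 kcal/mol and the barrier at B3LYP-D3(BJ)/def2-SVP 45.9 kcal/mol: 0.1 kcal/mol apart, within the allowance; with nothing added the two barriers lie 0.4 kcal/mol apart; this step is itself among the 85 steps counted.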